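I start from the drawing, `C=[C:9](O)[C:2](=C)/[C:6](N)=[N:5]/C`. C9 is the inner carbon of an enol: it carries a hydroxyl group and a terminal methylene. It is bonded to C2. C2 carries its own terminal methylene and is bonded to C6. C6 holds an amino group and is double-bonded to N5. N5 carries a methyl group.

Now the product, `C=[C:9](O)[N:5](C)[C:6](N)=[C:2]=C`. C9 has left C2 and sits on N5. So C9-C2 breaks and C9-N5 forms. C6-N5 drops to a single bond. C6-C2 rises to a double bond, and C2 becomes the middle carbon of an allene. The reacting atoms are C9, C2, C6 and N5. At the transition state they form a ring of four atoms.

What would one expect from this alone? The forecaster pictured a shift across a four-membered array with no intermediate to trap, so it expected all the bonds to change in a single stage. The forecaster reasoned that such an array is poorly set up orbitally and should be costly. The forecaster judged the allene to be the less comfortable arrangement, so it expected a transition state close to the product. The forecaster argued that the bond between two trigonal carbons would have to stretch before N5 could reach C9, so it expected the breaking to run ahead of the forming.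

Now I walk the path. I need conventions before any number. On energies, barriers are counted from the minimum at the reactant end of the path; unless something else is named they are given in electronic energy, in the gas phase, at B3LYP-D3(BJ)/def2-SVP. On bonds, the bond orders are of Wiberg's kind, in the IAO basis.

I begin at the reactant end of the stretch. I look at the gap between C9 and N5, and at the old carbon-carbon link. The calculation finds that at 1% of the stretch of the path in which the bonds change the electronic energy at B3LYP-D3(BJ)/def2-SVP in the gas phase is 41.3 kcal/mol above the minimum at the reactant end of the path, with C9-N5 at 2.22 Å (bond order 0.06), C9-C2 at 1.53 Å (0.97).

Next I want the top. Where does it lie? The transition state comes at 51% of the stretch of the path in which the bonds change. On that position: the blind forecast that the transition state would be late does not hold: judged by how far the bond changes have come, the transition state is central.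

How high is it? The climb comes out as a 72.9 kcal/mol barrier in electronic energy above the minimum at the reactant end of the path at B3LYP-D3(BJ)/def2-SVP in the gas phase. A second level on the same geometry gives a 74.6 kcal/mol barrier in electronic energy above the minimum at the reactant end of the path at ωB97M-V/def2-TZVP//B3LYP-D3(BJ)/def2-SVP in the gas phase. As for the height, the blind forecast of 50.0 kcal/mol for the barrier in electronic energy above the minimum at the reactant end of the path at B3LYP-D3(BJ)/def2-SVP in the gas phase came out 22.9 kcal/mol too low.

Which of the two bonds has come further at the top? C9-N5 is further along than C9-C2 at the transition state. I check this against the midpoints of the two changes. For the new bond, C9-N5 reaches half of its change at 32% of the stretch of the path in which the bonds change. For the old one, C9-C2 reaches half of its change at 56% of that stretch. Regarding the sequence, the blind forecast that C9-C2 would change before C9-N5 along the path does not hold: along the path C9-N5 changes before C9-C2.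

Now the far side of the top. I look at the same two distances again, and at what remains between C9 and C2. Here at 75% of the stretch of the path in which the bonds change the electronic energy at B3LYP-D3(BJ)/def2-SVP in the gas phase is 60.4 kcal/mol above the minimum at the reactant end of the path, with C9-N5 at 1.47 Å (bond order 0.92), C9-C2 at 2.26 Å (0.12).

One question is left: how many stages does this motion have? The blind forecast that the path would run in one stage holds: along the path the bonds change in one stage.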